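Two bonds have to be made and one has to be broken in `Clc1ccc([C:3](c2ccc(Cl)cc2)=[O+:5][O-:8])cc1.[OH2:6]>>Clc1ccc([C:3](c2ccc(Cl)cc2)([O:5][OH:8])[OH:6])cc1`: C3-O6 and O8-H6 form, and O6-H6 breaks. As drawn, from left to right, this step is an addition of the O-H bond of a single water or alcohol molecule across a carbonyl oxide, computed in the gas phase.

Start with the left-hand partner, `[O-:8][O+:5]=[C:3](c1ccc(Cl)cc1)c1ccc(Cl)cc1`. C3 carries two six-membered carbon rings, each with a chlorine atom opposite the point of attachment. C3 is double-bonded to O5, and O5 is bonded to O8. The drawing gives O5 a formal positive charge and O8 a formal negative one, and the molecule is neutral overall. The other partner, `[OH2:6]`, brings O6 and H6, and O6 keeps its second hydrogen throughout.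

On the product side, `[OH:8][O:5][C:3]([OH:6])(c1ccc(Cl)cc1)c1ccc(Cl)cc1`, C3 holds four single bonds: to the two rings, to O5 and to O6. C3-O5 drops to a single bond. The former H6 now stands on O8, so neither O5 nor O8 carries a formal charge any more. O6 and H6 end up at the two ends of the chain C3, O5, O8.

O6 stands in two of the three bonds that form or break, and so does H6. Two conventions come in here. Unless something else is named, an energy here is an electronic energy at B3LYP-D3(BJ)/def2-SVP in the gas phase, and a barrier is counted from the complex of the two partners. Bond orders are Wiberg bond orders in the IAO basis and charges are IAO charges.

Look at C3-O6, O8-H6 and O6-H6 on the way up: at 24% of the stretch of the path in which the bonds change the electronic energy at B3LYP-D3(BJ)/def2-SVP in the gas phase is 7.4 kcal/mol above the complex of the two partners, with C3-O6 at 2.16 Å (bond order 0.19), O8-H6 at 1.54 Å (0.21), O6-H6 at 1.03 Å (0.67).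

Where does the transition state lie? The transition state lies at 37% of the stretch of the path in which the bonds change.

How far have the three bonds come there? Early or late is judged here by the bond orders: on average the three forming and breaking bonds have come 33% of their way at the transition state (early under 40%, late over 60%), which makes it early; the place on the way, in per cent of the stretch, is a second measure.

How high does the transition state stand? The calculation gives a barrier of 9.0 kcal/mol at B3LYP-D3(BJ)/def2-SVP in the gas phase, in electronic energy, above the complex of the two partners. Right beside it stands a barrier of 8.9 kcal/mol at ωB97M-V/def2-TZVP//B3LYP-D3(BJ)/def2-SVP in the gas phase, in electronic energy, above the complex of the two partners.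

Do O8-H6 and O6-H6, the two bonds that share H6, change together or one after the other? Along the path O8-H6 and O6-H6 change together. In the calculation, O8-H6 has made half of its change by 41% of the stretch of the path in which the bonds change, and O6-H6 has made half of its change by 42% of that stretch. O8-H6 and O6-H6 are about equally far along at the transition state.

And where does C3-O6, the bond to the carbon, stand? C3-O6 has made half of its change by 46% of the stretch of the path in which the bonds change, and at the transition state, O6-H6 and C3-O6 are about equally far along. For the whole step, the path runs in one stage.

Look again at C3-O6, O8-H6 and O6-H6 on the far side of the transition state: at 96% of the stretch of the path in which the bonds change the electronic energy at B3LYP-D3(BJ)/def2-SVP in the gas phase is 22.1 kcal/mol below the complex of the two partners, with C3-O6 at 1.45 Å (bond order 0.92), O8-H6 at 0.98 Å (0.79), O6-H6 at 1.82 Å (0.08). At 96% of that stretch the path is not yet at its end: the energy there lies 4.5 kcal/mol above the minimum at the product end of the path. The step as a whole has a reaction energy of -26.6 kcal/mol at B3LYP-D3(BJ)/def2-SVP in the gas phase, in electronic energy, between the minima at the two ends of the path.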